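Which groups sit on the reacting atoms of `[CH2:2]=[S+:3][O-:5].C/[CH:8]=[CH:4]\c1cccnc1>>C[C@H:8]1[O:5][S:3][CH2:2][C@H:4]1c1cccnc1`? In the first molecule, C2 is a methylene end with two hydrogens, double-bonded to S3. S3 carries a positive formal charge and a single bond to O5, which carries a negative formal charge. The second molecule is an alkene with a double bond between C4 and C8. C8 bears a methyl group and one hydrogen, and C4 bears a pyridine ring and one hydrogen. The ring is attached through its carbon at the position beta to the ring nitrogen, and it stands on the same side of the double bond as the methyl group.

The step drawn here, read from left to right, is a 1,3-dipolar cycloaddition of a sulfine (a thiocarbonyl oxide) to an alkene.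

Which bonds are new on the product side? Two bonds form. C2-C4 forms between the methylene carbon and the carbon that bears the pyridine ring. O5-C8 forms between the oxygen and the carbon that bears the methyl group.

Which bonds are gone? C2-S3 drops to a single bond, and C4-C8 drops to a single bond. The formal charges on S3 and O5 are gone too.

What is the product? The product `C[C@H:8]1[O:5][S:3][CH2:2][C@H:4]1c1cccnc1` is a saturated ring of five atoms, with one oxygen, one sulfur and three carbons. C4 and C8 are drawn as stereocentres.

Each reaction energy is taken between the separate, relaxed molecules of the two sides; the energies are electronic, in the gas phase; the two levels differ in how the energy is computed, not in the structures: the geometries are those of B3LYP-D3(BJ)/def2-SVP.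

This step's reaction energy reads -46.8 kcal/mol at B3LYP-D3(BJ)/def2-SVP and -38.6 kcal/mol at ωB97M-V/def2-TZVP; that is a shift of +8.2 kcal/mol.

Within the class, over 512 counted steps, shifts run from +6.5 kcal/mol to +9.6 kcal/mol in eight cases of ten, with a median of +8.1 kcal/mol; among those counted, this step lies inside that span.

Given a further step of the class, the reaction energy at ωB97M-V/def2-TZVP is estimated as the one at B3LYP-D3(BJ)/def2-SVP plus 8.1 kcal/mol, allowing 1.6 kcal/mol, that span's farthest reach from its median; what the margin covers is the shift's spread among the counted steps, not the error of either level.

Applied to this step, the rule turns -46.8 kcal/mol into -38.7 kcal/mol (plus 8.1 kcal/mol); the value computed at ωB97M-V/def2-TZVP is -38.6 kcal/mol; the two values lie 0.1 kcal/mol apart, inside the margin.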